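`[N-:1]=[N+:3]=[O:9].C=CCOC(=O)[CH:6]=[CH2:8]`

The ring of five atoms in which the bonds change is traced by O9, N3, N1, C8 and C6 in the reaction as drawn: `[N-:1]=[N+:3]=[O:9].C=CCOC(=O)[CH:6]=[CH2:8]>>C=CCOC(=O)[C@@H:6]1[O:9][N:3]=[N:1][CH2:8]1`. The step drawn here, read from left to right, is a 1,3-dipolar cycloaddition of nitrous oxide to an alkene.

Two molecules stand on the left. The first, `[N-:1]=[N+:3]=[O:9]`, is nitrous oxide, a chain of three atoms with N3 in the middle, N1 at one end and O9 at the other; the drawing gives N1 a negative formal charge and N3 a positive one. The second, `C=CCOC(=O)[CH:6]=[CH2:8]`, is the allyl ester of acrylic acid, and its reacting double bond joins C6 to C8. The ester group stands on C6, while C8 is a methylene end with two hydrogens. One molecule stands on the right, `C=CCOC(=O)[C@H]1CN=NO1`, a neutral ring that holds every atom of the two molecules on the left.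

Two bonds form. The new bond O9-C6 joins the oxygen end of the chain to the carbon that bears the ester group, and the new bond N1-C8 joins the nitrogen end to the methylene carbon. O9-N3 drops to a single bond, and C6-C8 drops to a single bond. The formal charges drawn on N1 and N3 are absent from the product. C6 is a stereocentre in the product, drawn in one configuration. At the transition state the ester group is s-cis: its carbonyl oxygen lies on the same side of its bond to C6 as the double bond C6-C8.

The level is B3LYP-D3(BJ)/def2-SVP in the gas phase, for geometries and harmonic frequencies too; the class is one in which two molecules become one; the two reaction energies told here are taken between the separate, relaxed molecules of the two sides, as the product side's energy less the reactant side's. A correction of +3.1 kcal/mol leads from this step's reaction energy of -5.1 kcal/mol in electronic energy to -2.0 kcal/mol with zero-point energy. Every vibration keeps some energy even at absolute zero, its zero-point energy; one molecule made from two has more vibrations than the two had together. Across all classes, over 22,029 computed steps in which two molecules become one (none larger than 28 non-hydrogen atoms), around a median of +4.5 kcal/mol, four in five of the corrections lie from +3.4 kcal/mol to +5.6 kcal/mol; without a class to go by, the estimate is the electronic reaction energy plus 4.5 kcal/mol, give or take 1.1 kcal/mol. That margin comes from the classes counted, most of them cycloadditions, and holds less often outside them. In this class by itself 152 steps are counted: a median correction of +3.0 kcal/mol, with four in five from +2.5 kcal/mol to +3.4 kcal/mol; this step lies inside that range. The reaction energy with zero-point energy of a further step of this class is estimated by its electronic reaction energy plus 3.0 kcal/mol, the margin being 0.5 kcal/mol, as far as that range reaches from the median; the two margins come from how far the corrections scatter; the error of the level itself is in neither. For this step the count of molecules alone leads to -0.6 kcal/mol, the calculation to -2.0 kcal/mol: a gap of 1.4 kcal/mol, outside the count's margin of 1.1 kcal/mol. The class's rule on this step: -5.1 kcal/mol plus 3.0 kcal/mol gives -2.1 kcal/mol, 0.1 kcal/mol from the computed -2.0 kcal/mol, inside the class's margin of 0.5 kcal/mol; here the class's rule comes nearer.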